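On seeing the structures, the forecaster thought of a four-centred shift in which an amino group is handed from one carbon to another. The reactant is `C=CN(O)CN`, with labels `C=[CH:6][N:1](O)[CH2:5][NH2:9]`, and the products are `[CH2:5]=[N:1]O` and `C=[CH:6][NH2:9]`. As drawn, N1 bears the hydroxyl group, the vinyl carbon C6 and the methylene carbon C5, and C5 bears the amino nitrogen N9. Between reactant and products N9-C6 forms, N1-C6 breaks and C5-N9 breaks, while C5-N1 rises to a double bond. The four atoms C6, N1, C5 and N9 make up the ring of the transition state.

The forecaster reasoned that a ring of this size would align the old and new bonds poorly with the orbitals that change, so that the barrier should be costly compared with a six-centred hydrogen transfer. It reasoned that the oxygen lone pair on the hydroxyl group could feed the developing carbon-nitrogen double bond, and that this should soften the cost. The vinyl group was expected to spread whatever character builds up at C6 when its bond to N1 loosens. The forecaster counted the bonds lost against the bonds won and inferred that the two sides should lie close in energy, so that the transition state would be central. It expected the forming and the breaking bond at C6 to stand at nearly equal distances, with the breaking one guessed to be slightly the longer.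

The geometry comes before the energies. At the saddle point the calculation gives N9-C6 at 1.67 Å and N1-C6 at 1.86 Å and C5-N9 at 1.52 Å at the transition state. On the two bonds at C6: N9-C6 at the transition state, 1.67 Å, is shorter than N1-C6, 1.86 Å. For the electronic side, bond orders are Wiberg bond orders in the IAO basis and charges are IAO charges, at B3LYP-D3(BJ)/def2-SVP on the data set's geometries. The calculation gives an N9-C6 bond order of 0.70 at the transition state and an N1-C6 bond order of 0.55. The third bond of the ring is C5-N9, for which the calculation gives a C5-N9 bond order of 0.90; beside it stands a C5-N1 bond order of 1.07. On how far each bond stands: N9-C6 has made 60% of its change in bond order, N1-C6 has made 52% of its change in bond order, and C5-N9 has made 14% of its change in bond order. Over the whole ring, on average the three forming and breaking bonds stand at 42% of their change in bond order, and the calculation gives a synchronicity of 0.66 at the transition state.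

The question of height needs a convention: what follows is electronic energy at B3LYP-D3/TZVP in the gas phase wherever nothing else is named, with each barrier counted from the reactant as the data set optimised it on its own. The RGD1 data set reports no path followed from this saddle point at a DFT level; it assigned the saddle point to this reaction with a trained classifier; the energies, at B3LYP-D3/TZVP, are the set's own, and the bond orders and charges are ours, at B3LYP-D3(BJ)/def2-SVP on the set's geometries. For the forward direction the calculation gives a 70.2 kcal/mol barrier in electronic energy at B3LYP-D3/TZVP in the gas phase (above the reactant as the data set optimised it on its own). For the balance of the two sides it gives a reaction energy in electronic energy at B3LYP-D3/TZVP in the gas phase (between the molecules of the two sides, each as the data set optimised it on its own) that comes to 7.2 kcal/mol. For the back reaction it gives a 62.9 kcal/mol reverse barrier in electronic energy at B3LYP-D3/TZVP in the gas phase (above the separate products, each as the data set optimised it on its own).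

The verdicts can then be taken item by item. On the character of the saddle point: the blind forecast that the transition state would be central holds: the transition state is central. On the forming bond: the blind forecast of 2.00 Å for N9-C6 at the transition state was 0.33 Å too long. On the breaking bond at C6: the forecast of 2.05 Å for N1-C6 was 0.19 Å too long. On the height: the blind forecast of 45.0 kcal/mol for the barrier in electronic energy at B3LYP-D3/TZVP in the gas phase (above the reactant as the data set optimised it on its own) was 25.2 kcal/mol too low.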